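`Fc1c(F)c(F)c([C:10]([CH:4]=[C:6]=[O:7])=[O:5])c(F)c1F.C[C:9]#[CH:2]>>C[c:9]1[o:5][c:10](-c2c(F)c(F)c(F)c(F)c2F)[cH:4][c:6](=[O:7])[cH:2]1`

`Fc1c(F)c(F)c([C:10]([CH:4]=[C:6]=[O:7])=[O:5])c(F)c1F.CO[C:9]#[CH:2]>>CO[c:9]1[o:5][c:10](-c2c(F)c(F)c(F)c(F)c2F)[cH:4][c:6](=[O:7])[cH:2]1`

The pair shown is made of two reactions of a single class: from left to right as drawn, a [4+2] cycloaddition of an alpha-oxoketene with an alkyne to a 4H-pyran-4-one each time.

One group is swapped: C9 carries a methyl group in the methyl member and a methoxy group in the methoxy member. On the left-hand side of each reaction stand two separate molecules. One is the same ketene in both members, with C4 between the ketene carbon C6, which bears O7, and the ketone carbon C10, which bears O5 and a pentafluorophenyl ring. The other is a terminal alkyne, with hydrogen on C2 and the swapped group on C9. On the right-hand side stands one molecule, built on a six-membered ring of O5, C10, C4, C6, C2 and C9. Two new bonds close that ring in both members: O5-C9 forms, joining the ketone oxygen to the alkyne carbon that bears the group, and C6-C2 forms, joining the ketene carbon to the alkyne carbon that bears hydrogen. No bond breaks outright. O5-C10 drops to a single bond, C4-C6 drops to a single bond, C9-C2 goes from a triple to a double bond, and C10-C4 rises to a double bond. The swapped group sits directly on C9, an atom whose bonds change, on both sides: on the left at one end of the triple bond, on the right on the ring carbon between O5 and C2. In the methoxy member its oxygen is the atom on C9, with the methyl carbon attached to that oxygen.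

Lower means further towards the negative; at 1.0 kcal/mol or less apart, two reaction energies are too close to call; reactants and products keep their gas-phase structures, and the solvent model is applied to these in a single-point calculation; the reaction energies compared are electronic ones, from the single level B3LYP-D3(BJ)/def2-SVP; a reaction energy is, for both members, the difference between the separate, relaxed molecules of the two sides, left-hand side subtracted from right-hand side.

In the gas phase the methyl member shows a reaction energy of -64.1 kcal/mol, the methoxy member one of -75.9 kcal/mol: a difference of 11.8 kcal/mol, and the methoxy member lies lower.

In a conductor-like polarizable continuum model of acetonitrile the reaction energy of the methyl member is -63.4 kcal/mol and that of the methoxy member -75.6 kcal/mol, so that the methoxy member lies 12.2 kcal/mol lower.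

On paper, the methoxy member's reaction forwards and the methyl member's backwards add up to an exchange, whose energy is the methoxy member's reaction energy less the methyl member's.

From the gas phase to the conductor-like model of acetonitrile, +0.7 kcal/mol is the shift of the methyl member's reaction energy and +0.3 kcal/mol that of the methoxy member's: the difference goes from -11.8 kcal/mol to -12.2 kcal/mol, a change of 0.4 kcal/mol.

For 333 pairs from 229 reactions of the class, by size, reaction energies shift by 0.9 kcal/mol in the median and differences change by 0.4 kcal/mol; eight in ten differences change by no more than 1.1 kcal/mol; 217 pairs can be ranked in the gas phase, and in the conductor-like model of acetonitrile the ranking is unchanged in 196, reversed in 1 and lost, as too close, in 20; this pair is part of that count.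

In the case of one more pair from this class, the difference in the gas phase serves as the estimate in the conductor-like model of acetonitrile, to within 1.1 kcal/mol eight times out of ten; in 196 of the 217 ranked pairs the lower member stays the same; for a single reaction energy the median shift is 0.9 kcal/mol, two times the difference's 0.4 kcal/mol or more; the accuracy of the continuum model is not what these counts test.

This pair's own difference changes by 0.4 kcal/mol between the two settings, within the rule's 1.1 kcal/mol; and the methoxy member keeps the lower reaction energy from the gas phase to the conductor-like model of acetonitrile.

How often such an estimate holds was counted on some computed cases of the class; for further cases it may hold less often.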